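What sits on the reacting atoms before anything moves? The step as drawn is `CC(C)[C:1]1([C:6](=O)[N:3]=[N+:2]=[N-:4])CC1>>CC(C)[C:1]1([N:3]=[C:6]=O)CC1.[N:2]#[N:4]`. C1 belongs to a cyclopropane ring and carries an isopropyl group. It is bonded to the carbonyl carbon C6, and C6 carries the azide chain through N3, with N2 and N4 beyond it. Reading across the arrow, C1-N3 forms, C1-C6 breaks and N3-N2 breaks, while C6-N3 rises to a double bond and N2-N4 to a triple bond. N2 and N4 leave as dinitrogen.

The step drawn here, read from left to right, is a Curtius rearrangement.

What could be foreseen from the drawing alone? The forecaster pictured one concerted shift of C1 from C6 to N3. The forecaster reasoned that the substituents on C1 should stabilise a partial positive charge on the migrating carbon. It reasoned that the ring bonds should also donate into the electron-poor centre. The forecaster concluded that both effects should bring the barrier below that of a plain methyl acyl azide. The forecaster judged that dinitrogen and the isocyanate should make the step run downhill.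

A sceptic asks what has to be fixed before any figure means anything. One saddle point can be quoted as several numbers, so the kind of energy and the zero must be named. Unless something else is named, an energy here is an electronic energy at ωB97M-V/def2-TZVP on geometries from B3LYP-D3(BJ)/def2-SVP in the gas phase, and a barrier is counted from the reactant at its lowest located minimum.

The calculation finds a 30.5 kcal/mol barrier in electronic energy above the reactant at its lowest located minimum at ωB97M-V/def2-TZVP//B3LYP-D3(BJ)/def2-SVP in the gas phase. On the height of the climb, the blind forecast of 27.0 kcal/mol for the barrier in electronic energy above the reactant at its lowest located minimum at ωB97M-V/def2-TZVP//B3LYP-D3(BJ)/def2-SVP in the gas phase was 3.5 kcal/mol too low.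

Is a bare electronic energy the right quantity to quote? Zero-point motion is the first thing to add. With it, the saddle point stands at a 27.3 kcal/mol barrier in electronic energy with zero-point energy above the reactant at its lowest located minimum at ωB97M-V/def2-TZVP//B3LYP-D3(BJ)/def2-SVP in the gas phase. Thermal terms are the next question. Next comes a 27.8 kcal/mol barrier in enthalpy above the reactant at its lowest located minimum at ωB97M-V/def2-TZVP//B3LYP-D3(BJ)/def2-SVP in the gas phase. What happens once free energy is the measure, with every low mode taken as harmonic? The saddle point then appears as a 26.1 kcal/mol barrier in free energy (harmonic, 1 atm) above the reactant at its lowest located minimum at ωB97M-V/def2-TZVP//B3LYP-D3(BJ)/def2-SVP in the gas phase. Low modes deserve suspicion, so their other treatment has to be asked for as well. That treatment brings a 26.6 kcal/mol barrier in free energy (low modes after Grimme, 1 atm) above the reactant at its lowest located minimum at ωB97M-V/def2-TZVP//B3LYP-D3(BJ)/def2-SVP in the gas phase.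

One choice remains open. The standard state of a free energy for dissolved species is the fixed reference concentration at which each species is counted, in place of a reference pressure. On that reference the two treatments give a 26.1 kcal/mol barrier in free energy (harmonic, 1 M) above the reactant at its lowest located minimum at ωB97M-V/def2-TZVP//B3LYP-D3(BJ)/def2-SVP in the gas phase and a 26.6 kcal/mol barrier in free energy (low modes after Grimme, 1 M) above the reactant at its lowest located minimum at ωB97M-V/def2-TZVP//B3LYP-D3(BJ)/def2-SVP in the gas phase.

Where does the climb lead? The calculation arrives at a -52.8 kcal/mol reaction energy in electronic energy between the minima at the two ends of the path at ωB97M-V/def2-TZVP//B3LYP-D3(BJ)/def2-SVP in the gas phase. Beside it stands a -44.7 kcal/mol reaction energy in electronic energy between the minima at the two ends of the path at B3LYP-D3(BJ)/def2-SVP in the gas phase. A third figure completes the account: a -51.8 kcal/mol reaction energy in electronic energy between the separate, relaxed molecules of the two sides at ωB97M-V/def2-TZVP//B3LYP-D3(BJ)/def2-SVP in the gas phase. The blind forecast of -50.0 kcal/mol for the reaction energy in electronic energy between the separate, relaxed molecules of the two sides at ωB97M-V/def2-TZVP//B3LYP-D3(BJ)/def2-SVP in the gas phase was 1.8 kcal/mol too high, which counts as a hit.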